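Which bonds have to change in `C(Oc1c(cc(Br)c[c:9]1)C(=O)c1c(c(Cl)c([nH]1)Cl)Br)[CH:8]=[CH2:6]>>c1(cc(C(=O)c2[nH]c(c(c2Br)Cl)Cl)c2[c:9](c1)[C@H:8](CO2)[CH2:6])Br`? One bond has to be made, C8-C9, and the drawing shows none broken. C6-C8, a double bond in the reactant, falls to a single bond in the product. What exactly sits at these atoms? C9 is a ring carbon with no hydrogen, and it carries the unpaired electron as drawn. The ring carbon beside it bears the oxygen of the allyl group, and the next ring carbon along bears the ketone, whose other side is a pyrrole ring with two chlorines and a bromine. A further bromine sits on the ring of C9, two atoms away from it. C8 is the inner alkene carbon, joined to the methylene next to oxygen. C6 is the terminal methylene, and in the product it carries the unpaired electron. As drawn, the step is an attack of an aryl radical on an allyl group that makes a five-membered ring. Three things have to be known. How close do C8 and C9 stand at the transition state? How long is C6-C8 there? How large is the barrier? The transition state has C8-C9 at 2.31 Å in the transition state, set beside C8-C9 at 1.52 Å at the end of the path. The second question needs three structures, and the computation finds C6-C8 measuring 1.32 Å at the reactant end of the path, C6-C8 at 1.34 Å in the transition structure and C6-C8 at 1.48 Å at the path's product end. Now the energies. One convention comes in here: counting starts at the minimum at the start of the path, with gas-phase electronic energy. The source of both energies and geometries is OrbMol v2 (a neural network potential). This step carries a barrier of 2.6 kcal/mol. Where does the step finish? The step comes with a -34.1 kcal/mol reaction energy, from start to end of the path. The barrier comes from a single starting conformer. The potential was trained to match ωB97M-V with def2-TZVPD.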